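`[RhH:3]<-1(<-[C-:4]#[O+])(<-[P](C)(C)C)(<-[C-]#[O+])<-[CH2:2]=[CH:5]1[C@@](O)(C)C/C=C/[C@@]1(C)CC[C@@H]([C@](CC(C=C(C)C)=O)(O)C)O1`

Beside Rh3 sit H3 and the vinyl group C5-C2, whose inner carbon C5 carries a tertiary carbinol, and the far end of the chain holds an oxygen ring and an enone: `[RhH:3]<-1(<-[C-:4]#[O+])(<-[P](C)(C)C)(<-[C-]#[O+])<-[CH2:2]=[CH:5]1[C@@](O)(C)C/C=C/[C@@]1(C)CC[C@@H]([C@](CC(C=C(C)C)=O)(O)C)O1>>[Rh:3]([C@H:5]([CH3:2])[C@](C)(O)C/C=C/[C@@]1(O[C@@H](CC1)[C@](CC(C=C(C)C)=O)(O)C)C)(<-[C-]#[O+])(<-[P](C)(C)C)<-[C-:4]#[O+]`. An arrow in the drawing marks a ligand atom that lends electrons to the metal, and neighbouring carbons with arrows are held side-on as one unit. The origin of geometries and energies is a neural network potential, OrbMol v2. At the start Rh3 holds trimethylphosphine and two carbon monoxide ligands. The step is a hydride shift from rhodium to the end carbon of a bound alkene. By the drawing, C2-H3 forms, and Rh3-H3 and Rh3-C2 break. The alkene starts turned across the bond from Rh3 to H3 and must line up on the way. One arrangement of the ligands was computed.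

The forecaster worked from a note on the starting form, the drawing and the kind of step, with no number in hand. It judged the hydrogen shift intrinsically easy, as the spherical orbital of hydrogen bonds in many directions at once and the two carbonyls make the metal a good acceptor of electrons. Against that it set the cost of turning the alkene on a crowded centre, then the fully substituted carbinol carbon beside C5, which hindered the growing metal-carbon bond against the phosphine and carbonyls, and it raised its barrier for that. For the energy of the step it weighed a metal-hydrogen bond and a pi bond traded for a carbon-hydrogen bond and a metal-carbon bond, normally a fair gain, and marked that down, the new bond being secondary, hindered and weak and the metal having lost a ligand. Relief of crowding and perhaps a weak contact with the hydroxyl helped only a little, which left it with a mildly downhill step. It pictured an early to central saddle point, with H3 still near rhodium and still far from C2.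

Now for the calculation itself. OrbMol v2 imitates ωB97M-V/def2-TZVPD, and a small network taught at this level on similar steps corrected its electronic energies. Zero-point energy is left out of the electronic energies, while a hydrogen moves in this step. Gas-phase electronic energy is meant, counted from the first minimum. The calculation puts the step at a saddle point 12.1 kcal/mol above the start. One initial conformer underlies the barrier. The guess for the barrier, 13.0 kcal/mol, proved 0.9 kcal/mol too high. The second minimum then faces an activation barrier of 20.6 kcal/mol for the way back. Counted from the start, the final form is 8.5 kcal/mol lower. For end minus start the forecast stood at -3.0 kcal/mol, 5.5 kcal/mol too high.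

The bonds at the metal tell the rest. Rh3-H3 passes from 1.56 Å in the first minimum to 1.63 Å at the saddle point. The guess for Rh3-H3 in the transition structure, 1.66 Å, came out 0.03 Å too long. Rh3-C2 comes to 2.28 Å in the transition structure, and Rh3-C5 is 2.18 Å in the transition structure. At the saddle point C5-C2 is 1.42 Å; it is 1.39 Å in the first minimum and 1.54 Å in the second minimum. The angle C5-Rh3-H3 measures 78° in the transition state, and the angle Rh3-H3-C2 measures 90° in the transition structure. In the first minimum Rh3-C4 is 1.93 Å, at the transition state 1.97 Å. At the saddle point C2-H3 is 1.60 Å, in the second minimum 1.09 Å. On C2-H3 in the transition structure the forecaster said 1.70 Å, which is 0.10 Å too long.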